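What could the forecaster see? The structures of one reaction: `FC(F)(F)/[CH:2]=[CH:4]/[CH:3]=[CH2:8].C[C:6](C=O)=[CH2:1]>>C[C@:6]1(C=O)[CH2:8][CH:3]=[CH:4][C@H:2](C(F)(F)F)[CH2:1]1`. It also knew which bonds change, the level and the medium. What it could not see was any number of the calculation: no energy, no length, no bond order.

The step drawn here, read from left to right, is a Diels-Alder reaction. Partner A is `[CH2:8]=[CH:3]/[CH:4]=[CH:2]/C(F)(F)F`, which bears C2, C3, C4 and C8, and partner B is `[CH2:1]=[C:6](C)C=O`, which bears C1 and C6. The drawing alone tells a good deal. C8-C6 and C2-C1 form, and the product holds a ring of six atoms. C3-C4 rises to a double bond, while C8-C3, C4-C2 and C6-C1 each drop to a single bond. C2 carries the trifluoromethyl group and C8 is an unsubstituted methylene end. C1 is a methylene end as well, and C6 carries a methyl group and a formyl group.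

What should the saddle point look like? The forecaster reasoned that the open end C1 would accept electron density most easily, so that C2-C1 should be the more advanced bond. The forecaster expected C8-C6 to stay long because the quaternary centre forming at C6 would hold it back. Long forming bonds should place the transition state early on the path.

And how high should the barrier be? The forecaster reasoned that the trifluoromethyl group would drain partner A and that the formyl group would drain partner B. It argued that this weak pairing would raise the electronic barrier above that of a simple diene. It assumed that going over to a gas-phase free energy would add the entropic penalty of bringing two molecules together.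

Now the calculation, and geometry before any energy. The saddle point it locates has a single imaginary frequency of 408i cm-1. One new bond comes in with C2-C1 measuring 2.10 Å at the transition state. The forecast of 2.15 Å for C2-C1 turned out 0.05 Å too long, which counts as a hit. The other new bond has C8-C6 measuring 2.54 Å. The forecast of 2.55 Å for C8-C6 turned out 0.01 Å too long, which counts as a hit. How long are the two once made? The path ends with C2-C1 measuring 1.54 Å at the product end of the path and C8-C6 measuring 1.56 Å.

How far, then, have they come as bonds? The bond orders are of Wiberg's kind, in the IAO basis and the charges are IAO charges, at B3LYP-D3(BJ)/def2-SVP. The calculation assigns C2-C1 with a bond order of 0.44 at the transition state and C8-C6 with a bond order of 0.23. C2-C1 has covered 44% of the way to its product bond order, while C8-C6 has covered 24% of the way to its product bond order. On average the two forming bonds stand at 34% of their change in bond order. The blind forecast that the transition state would be early holds: the saddle point is early.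

What of the bonds drawn double in the reactants? They stand at C8-C3 with a bond order of 1.57 at the transition state, C4-C2 with a bond order of 1.42 and C6-C1 with a bond order of 1.43. The central bond of partner A has C3-C4 with a bond order of 1.36. Does all this happen in one move? Along the path the bonds change in one stage, with a synchronicity of 0.70 at the transition state.

What remains is the price. Energies are given in free energy (harmonic, 1 atm) at ωB97X-D/def2-SVP//B3LYP-D3(BJ)/def2-SVP in the gas phase and a barrier is counted from the separated molecules, unless something else is named. The two partners have to be bent into shape. The calculation charges 18.9 kcal/mol of electronic energy to distort partner A into its transition-state shape at B3LYP-D3(BJ)/def2-SVP in the gas phase. The second bill is 12.7 kcal/mol of electronic energy to distort partner B into its transition-state shape at B3LYP-D3(BJ)/def2-SVP in the gas phase. Against these two costs stands an electronic interaction energy of -18.7 kcal/mol between the two distorted partners at the transition state at B3LYP-D3(BJ)/def2-SVP in the gas phase.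

Where does the whole step end? Its balance is a reaction energy of -32.4 kcal/mol between the separate, relaxed molecules of the two sides, in free energy (harmonic, 1 atm) at ωB97X-D/def2-SVP//B3LYP-D3(BJ)/def2-SVP in the gas phase.

How high is the pass? Counted in electronic terms, the calculation arrives at a 12.8 kcal/mol barrier above the separated molecules, in electronic energy at B3LYP-D3(BJ)/def2-SVP in the gas phase. In free energy the answer is a 31.9 kcal/mol barrier above the separated molecules, in free energy (harmonic, 1 atm) at ωB97X-D/def2-SVP//B3LYP-D3(BJ)/def2-SVP in the gas phase. The blind forecast of 33.0 kcal/mol for the barrier in free energy (harmonic, 1 atm) above the separated molecules at ωB97X-D/def2-SVP//B3LYP-D3(BJ)/def2-SVP in the gas phase turned out 1.1 kcal/mol too high, which counts as a hit. ωB97X-D/def2-SVP puts this step's reaction energy too low: on the same geometries ωB97M-V/def2-TZVP gives -25.8 kcal/mol in free energy. On the same geometries ωB97M-V/def2-TZVP puts this step's barrier 3.7 kcal/mol higher than ωB97X-D/def2-SVP does.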